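`C[N+:2](C)([O-:8])[CH2:4]/[CH:9]=[CH:3]/c1ccccc1Cl>>C[N:2](C)[O:8][C@H:3](c1ccccc1Cl)[CH:9]=[CH2:4]`

`C[N+:2](C)([O-:8])[CH2:4]/[CH:9]=[CH:3]/C1CC1>>C[N:2](C)[O:8][C@@H:3](C1CC1)[CH:9]=[CH2:4]`

Each of the two reactions drawn here, read from left to right, is a [2,3]-Meisenheimer rearrangement of an allylic amine oxide.

One change separates the two structures: the group on C3. In the 2-chlorophenyl member that group is a benzene ring with a chlorine on the ring carbon next to the point of attachment. In the cyclopropyl member it is a three-membered carbon ring. Everything else in the drawing is shared, so I only need to write it down once. Each reactant is an allylic amine oxide. N2 carries two methyl groups, O8 and C4, with a formal plus charge on N2 and a formal minus charge on O8. C4 is a methylene joined to C9, and C9 is double-bonded to C3. Now the bond changes, the same in both reactions: the new bond C3-O8 forms and C4-N2 breaks. C3-C9 drops to a single bond, and C9-C4 rises to a double bond. The varied group stands directly on C3, an atom that gains a bond, and stays attached there. Each product is neutral, with no formal charges left: a dimethylamino group sits on O8, O8 sits on C3, and C3 bears a hydrogen, the varied group and a vinyl group made of C9 and C4. As drawn, C3 is a stereocentre in both products.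

Each structure is the one optimised in the gas phase, with the solvent model added by a single-point calculation; the numbers compared are electronic energies at B3LYP-D3(BJ)/def2-SVP; a barrier means, for both members, the height above the reactant at its lowest located minimum; which barrier is the lower is said only for gaps over 1.0 kcal/mol.

In the gas phase one finds a barrier of 8.6 kcal/mol for the 2-chlorophenyl member and of 9.9 kcal/mol for the cyclopropyl member; between the two lies a gap of 1.3 kcal/mol, the 2-chlorophenyl member being the lower.

The 2-chlorophenyl member comes to a barrier of 14.2 kcal/mol in a conductor-like polarizable continuum model of acetonitrile, the cyclopropyl member to one of 14.9 kcal/mol, a gap of 0.7 kcal/mol: too close to call.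

The 2-chlorophenyl member's barrier moves by +5.6 kcal/mol from the gas phase to the conductor-like model of acetonitrile, the cyclopropyl member's by +5.0 kcal/mol; with its sign, as the cyclopropyl member's barrier less the 2-chlorophenyl member's, the gap reads +1.3 kcal/mol and then +0.7 kcal/mol: a move of 0.6 kcal/mol.

Over 128 counted pairs, made of 81 reactions of this class, a barrier's move has a median size of 4.5 kcal/mol, a gap's move one of 0.8 kcal/mol, and eight of ten gaps move by no more than 1.3 kcal/mol; of the 64 pairs whose gap is called in the gas phase, the order in the conductor-like model of acetonitrile is the same in 56, the reverse in none and too close to call in 8; this pair is among those counted.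

Where a further pair of the class comes in, the estimate of the gap in the conductor-like model of acetonitrile is the gap in the gas phase, to within 1.3 kcal/mol in eight cases of ten; against a gap's 0.8 kcal/mol, a barrier's own median move is 4.5 kcal/mol: twice as much or more; these numbers leave aside how near the continuum model comes to the truth.

For this pair the gap's move is 0.6 kcal/mol: within the 1.3 kcal/mol that covers eight cases of ten; the order of the two is called in the gas phase and too close to call in the conductor-like model of acetonitrile.

How often such an estimate holds was counted on some computed cases of the class; for further cases it may hold less often.

With the geometries unchanged, a better level, ωB97M-V/def2-TZVP, gives gas-phase barriers of 20.5 kcal/mol for the 2-chlorophenyl member and 20.1 kcal/mol for the cyclopropyl member. By those values the two barriers are too close to rank.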